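In the reaction `C[C:10]1=[C:3](C=O)[C@@:5]2(C(F)(F)F)[C:11](=O)[O:6][C@@H:8]1[CH:1]=[CH:9]2>>O=[C:11]=[O:6].C[c:10]1[cH:8][cH:1][cH:9][c:5](C(F)(F)F)[c:3]1C=O`, the trifluoromethyl group stands on the bridgehead carbon C5 and a hydrogen on the bridgehead carbon C8, while the neighbouring alkene carbon C3 carries a formyl group and C10 carries a methyl group. As drawn, from left to right, this step is a retro-Diels-Alder loss of carbon dioxide from the bicyclic adduct of a 2-pyrone and an alkyne. Three bridges join C5 and C8. One is the double bond C3-C10, with C3 attached to C5 and C10 attached to C8. Another is the double bond C9-C1, with C9 attached to C5 and C1 attached to C8; C9 and C1 each bear a hydrogen. The third is the lactone unit, with the carbonyl carbon C11 attached to C5 and the ring oxygen O6 linking C11 to C8. The two alkene bridges and the two bridgeheads make up a six-membered carbocycle, and each alkene bridge closes another six-membered ring with the lactone unit. Two bonds break: C5-C11 at the quaternary carbon C5 and C8-O6 at the hydrogen-bearing carbon C8. The lactone unit departs as carbon dioxide, in which O6-C11 rises to a double bond. The carbocycle becomes a benzene ring, in which C5 bears the trifluoromethyl group as its one substituent and C8 bears a hydrogen. Gas phase, electronic energies, barriers from the reactant at its lowest located minimum; the geometries come from B3LYP-D3(BJ)/def2-SVP. Between B3LYP-D3(BJ)/def2-SVP and ωB97M-V/def2-TZVP this step's barrier moves by +5.0 kcal/mol: from 17.2 kcal/mol to 22.2 kcal/mol. Over 357 steps of the class, computed alike, that change has a median of +4.8 kcal/mol; its middle eight tenths run from +4.3 kcal/mol to +5.3 kcal/mol: this step lies inside that span. Take the barrier at B3LYP-D3(BJ)/def2-SVP of a next step computed alike and add the median of its class; the barrier at ωB97M-V/def2-TZVP should lie within 0.5 kcal/mol of that: eight of ten or more of the counted steps lay inside. This step's own barriers, 17.2 kcal/mol at B3LYP-D3(BJ)/def2-SVP and 22.2 kcal/mol at ωB97M-V/def2-TZVP, differ by 5.0 kcal/mol; the class's median added gives a sum of 22.0 kcal/mol, 0.2 kcal/mol away: within the allowance. This step is one of the 357 steps counted.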